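State how a sulfine and an alkene join along the reaction path, and how high the barrier stands.

Start at the reactant end of the path, with the step as drawn: `CC(C)/[CH:3]=[S+:1]/[O-:6].CCC[CH:4]=[CH2:7]>>CCC[C@H:4]1[C@@H:3](C(C)C)[S:1][O:6][CH2:7]1`. The step drawn here, read from left to right, is a 1,3-dipolar cycloaddition of a sulfine (a thiocarbonyl oxide) to an alkene.

In the sulfine, S1 is bonded to C3 and to O6. S1 carries the formal positive charge, O6 the formal negative charge, and C3 bears an isopropyl group. In the alkene, C4 bears a propyl group and C7 is the methylene end. Two bonds form: C3-C4 and O6-C7. C3-S1 drops to a single bond, and C4-C7 drops to a single bond. The drawn product is `CCC[C@@H:4]1[CH2:7][O:6][S:1][C@@H:3]1C(C)C`. The new bonds tie C3 to C4 and O6 to C7, so a ring of five atoms closes, and round it the atoms run C3, S1, O6, C7, C4 and back to C3. C3 and C4 are now neighbours, and each of them carries one hydrogen and one alkyl chain: the isopropyl group on C3, the propyl group on C4. C7 has become a methylene group of the ring, bonded to O6 and C4. At the transition state the reacting atoms form a ring of five atoms, and it is endo, with the propyl group as the reference.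

Energies and bond changes need a convention before any number enters. Energies are given in electronic energy at B3LYP-D3(BJ)/def2-SVP in the gas phase, unless something else is named, and a barrier is counted from the complex of the two partners. By bond order is meant the Wiberg bond order in the IAO basis, by charge the IAO charge.

The atoms to watch are C3 and C4 on one side, O6 and C7 on the other. 2% into the stretch of the path in which the bonds change, the electronic energy at B3LYP-D3(BJ)/def2-SVP in the gas phase stands at 8.6 kcal/mol above the complex of the two partners; C3-C4 is 2.73 Å long (bond order 0.06), O6-C7 is 2.65 Å long (0.06).

Where on the way does the transition state lie? The transition state comes at 50% of the stretch of the path in which the bonds change. And how far have the bonds changed by then? Judged by how far the bond changes have come at the transition state, 36% on average (under 40% early, over 60% late), the transition state is early; the per cent of the stretch says where it lies on the way, which is another measure.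

How high does the path stand there? In the calculation the climb to it is a barrier in electronic energy above the complex of the two partners at B3LYP-D3(BJ)/def2-SVP in the gas phase that comes to 18.1 kcal/mol. Beside it the calculation places a barrier in electronic energy above the complex of the two partners at ωB97M-V/def2-TZVP//B3LYP-D3(BJ)/def2-SVP in the gas phase that comes to 26.3 kcal/mol.

Do C3-C4 and O6-C7 change together or one after the other? Along the path C3-C4 and O6-C7 change together.

C3-C4 and O6-C7 are the bonds to look at once more. 75% into the stretch of the path in which the bonds change, the electronic energy at B3LYP-D3(BJ)/def2-SVP in the gas phase stands at 6.0 kcal/mol above the complex of the two partners; C3-C4 is 1.94 Å long (bond order 0.77), O6-C7 is 1.85 Å long (0.71).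

The point at 75% of that stretch is not the path's end: its energy stands 39.6 kcal/mol above the minimum at the product end of the path. The calculation finds a reaction energy in electronic energy between the minima at the two ends of the path at B3LYP-D3(BJ)/def2-SVP in the gas phase that comes to -33.6 kcal/mol. Oxidised sulfur needs a larger basis than def2-SVP. On the same geometries the more reliable ωB97M-V/def2-TZVP gives this step a reaction energy of -28.6 kcal/mol.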